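`C[S:2]C1CC1.C[C:4](=[O:3])[O:6][OH:7]`

Sulfur S2 in `C[S:2]C1CC1` carries a methyl group and a cyclopropyl group, and these two carbons are its only neighbours. In `C[C:4](=[O:3])[O:6][OH:7]` the carbonyl carbon C4 bears a methyl group, a double bond to O3 and a single bond to O6. O6 is bonded to O7, and O7 bears H7. The reacting atoms of this molecule thus form a chain from C4 through O6 and O7 to H7, with the carbonyl oxygen O3 on C4.

The reaction, with its atoms labelled, is `C[S:2]C1CC1.C[C:4](=[O:3])[O:6][OH:7]>>C[S@:2](C1CC1)=[O:7].C[C:4]([OH:3])=[O:6]`. As drawn, from left to right, this step is an oxidation of a sulfide or thiophene at sulfur by a peracid.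

What does S2 receive? S2-O7 forms, drawn as a double bond, and S2 now bears an oxygen beside its methyl and cyclopropyl groups. That oxygen is O7, the one that carried H7 in the peracid.

What does O7 give up? O7-O6 breaks, and O7-H7 breaks in the same step. Both of the bonds that O7 had in the peracid are lost, and S2 is its one neighbour in the product.

Where does H7 end up? H7-O3 forms, and O3 becomes a hydroxyl oxygen.

What happens at C4? C4-O3 drops to a single bond and O6-C4 rises to a double bond. O6, once the link to O7, is now the carbonyl oxygen of the acid `C[C:4](=[O:6])[OH:3]`. The methyl group stays on C4.

Both barriers are electronic energies in the gas phase, counted from the complex of the two partners, on geometries from B3LYP-D3(BJ)/def2-SVP. The two molecules first bind to a complex that lies 10.1 kcal/mol below them at B3LYP-D3(BJ)/def2-SVP; from the separated molecules the saddle point stands at 1.8 kcal/mol: the barriers here count from the complex, where the climb starts. The depth of the complex is no sharp number here: in a double-zeta basis close partners borrow each other's basis functions, and that lowers both the complex and the transition state by a few kcal/mol against the separated molecules.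

Between B3LYP-D3(BJ)/def2-SVP and ωB97M-V/def2-TZVP this step's barrier moves by +7.8 kcal/mol: from 11.9 kcal/mol to 19.7 kcal/mol. The class's own record, 75 steps computed alike: a median move of +6.7 kcal/mol, eight of ten from +6.0 kcal/mol to +8.0 kcal/mol: this step lies inside that span. The barrier at B3LYP-D3(BJ)/def2-SVP with the class's median added came within 1.3 kcal/mol of the barrier at ωB97M-V/def2-TZVP in eight of ten or more of these steps: allow for as much on a next step of the class. For this step too the sum came within the allowance: 18.6 kcal/mol, 1.1 kcal/mol from its barrier at ωB97M-V/def2-TZVP; taken as it is, the barrier at B3LYP-D3(BJ)/def2-SVP misses that at ωB97M-V/def2-TZVP by 7.8 kcal/mol; this step is itself among the 75 steps counted.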